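How far along its path does the saddle point of the step `CCC(=O)[C:1](COC/[CH:5]=[CH:7]/[CH:6]=[CH2:9])=[CH2:2]>>CCC(=O)[C@@:1]12COC[C@@H:5]1[CH:7]=[CH:6][CH2:9][CH2:2]2` lie, how does that go with the reaction energy, and does this step go with its class?

Two bonds have to be made, C9-C2 and C5-C1, and none has to be broken outright. The step drawn here, read from left to right, is an intramolecular Diels-Alder reaction.

The reactant `[CH2:9]=[CH:6]/[CH:7]=[CH:5]/COC[C:1](=[CH2:2])C(=O)CC` is one open chain that carries both reacting units. The diene is the run of four carbons C5, C7, C6 and C9, with double bonds in C5-C7 and C6-C9 and a single bond in C6-C7. C9 is a methylene end, and C7 and C6 each carry one hydrogen. The other unit is the double bond C1-C2, and C2 is likewise a methylene end. From C1 a chain of three atoms, a methylene, an ether oxygen and a second methylene, runs to C5, and this link is what makes the reaction intramolecular.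

The groups at the reacting atoms are few. C1 bears the propanoyl group, with its carbonyl carbon bonded directly to C1 and its ethyl group beyond that carbon. C1 also bears the linking chain. C5 bears one hydrogen and the other end of that chain. C2 and C9 bear hydrogens alone.

In the step, the new bond C9-C2 joins the two methylene ends, and the new bond C5-C1 joins the two carbons that carry the linking chain. C5-C7, C6-C9 and C1-C2 each drop to a single bond, and C6-C7 rises to a double bond. The three carbon-carbon double bonds of the reactant thus become one in the product `CCC(=O)[C@]12CCC=C[C@H]1COC2`.

C1, C5, C7, C6, C9 and C2 make up a six-membered carbocycle in that product. C1, the methylene, the oxygen, the second methylene and C5 make up a five-membered ring, and the two rings share C1-C5. C1 is now bonded to four carbons, one of them the carbonyl carbon of the propanoyl group, which keeps its carbon-oxygen double bond. C5 keeps its hydrogen. The transition state has the shape cis, with the carbonyl of the propanoyl group s-cis to the double bond C1-C2.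

A bond's progress is the share made of its change in Wiberg bond order from end to end of the path; the energies, electronic, in the gas phase, at B3LYP-D3(BJ)/def2-SVP, count from the minimum at the reactant end of the path. 14.5 kcal/mol up to the saddle point, -35.7 kcal/mol from end to end of the path. At the saddle point C9-C2 measures 2.12 Å (bond order 0.43) and C5-C1 measures 2.41 Å (bond order 0.24). 34%: so far, on the mean, the two forming bonds have come at the saddle point; over 166 steps of the class, computed alike, the median is 35%, and the middle eight tenths run from 33% to 38%: this step lies at the lower edge of that span, within a point of its end. These steps split at their median reaction energy, -36.3 kcal/mol: the more downhill half has its saddle points at a median of 34%, the other half at 37%: in this class the bonds have come less far at the saddle points of the more downhill steps; this step is of the less downhill half. From class to class: of the 87 classes computed alike, the third whose median reaction energies are the most downhill (-107.9 kcal/mol to -31.5 kcal/mol) has its classes' saddle points at a median of 27%, the middle third 39%, the third at the uphill end (-9.5 kcal/mol to +39.7 kcal/mol) 51%; this step's class, at -36.3 kcal/mol, is of the first third; for related steps textbooks know this direction, the more downhill the earlier the saddle point, as the Hammond postulate. A next step of this step's class has 3 points to allow for around the class's median: eight of ten or more of its steps keep within that; less far the more downhill that next step is.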